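What can be read off the drawings before any energy is known? In `O=[C:8]=[CH:7]Cl` the carbon C7 carries a chlorine and a hydrogen, and C8 next to it carries the carbonyl oxygen. In `C1C[CH:9]=[CH:5]O1` the carbon C5 is bonded to the ring oxygen, while C9 is bonded to a methylene group of the five-membered ring. C7-C5 forms and C8-C9 forms, so a four-membered ring closes in `O=[C:8]1[C@H:7](Cl)[C@@H:5]2OCC[C@H:9]12`. C7-C8 drops to a single bond, and C9-C5 drops to a single bond.

How high would the climb be? The forecaster reasoned that C8 would engage C9 ahead of the other pair. It reasoned that the ring oxygen would steady the positive character growing on C5. It thought that the chlorine should make C8 a keener partner, and that the ring being made and a twisted approach would keep the barrier from being very low. For the reaction energy, the forecaster argued that two new sigma bonds would replace two pi bonds. It expected the new ring and the lost conjugation of the oxygen with the double bond to take some of that back.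

A number means nothing until its convention is fixed: the level is ωB97M-V/def2-TZVP//B3LYP-D3(BJ)/def2-SVP in the gas phase and the energies are given in electronic energy, unless something else is named; a barrier is counted from the separated molecules. With that settled, the saddle point stands at a barrier in electronic energy above the separated molecules at ωB97M-V/def2-TZVP//B3LYP-D3(BJ)/def2-SVP in the gas phase that comes to 5.2 kcal/mol. On the climb, the blind forecast of 14.0 kcal/mol for the barrier in electronic energy above the separated molecules at ωB97M-V/def2-TZVP//B3LYP-D3(BJ)/def2-SVP in the gas phase lies 8.8 kcal/mol over the calculated value. What lies on the product side? The answer is a -34.5 kcal/mol reaction energy in electronic energy between the separate, relaxed molecules of the two sides at ωB97M-V/def2-TZVP//B3LYP-D3(BJ)/def2-SVP in the gas phase. The blind forecast of -35.0 kcal/mol for the reaction energy in electronic energy between the separate, relaxed molecules of the two sides at ωB97M-V/def2-TZVP//B3LYP-D3(BJ)/def2-SVP in the gas phase lies 0.5 kcal/mol under the calculated value and counts as a hit.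

From where else can the count start? The two partners form a complex, and from it the calculation finds a barrier in electronic energy above the complex of the two partners at ωB97M-V/def2-TZVP//B3LYP-D3(BJ)/def2-SVP in the gas phase that comes to 9.3 kcal/mol. At the level of the geometries, counted from the complex of the two partners the barrier in electronic energy at B3LYP-D3(BJ)/def2-SVP in the gas phase is 5.8 kcal/mol higher than counted from the separated molecules. One caution: in a basis of this size each partner borrows the other's basis functions once the two are close, which lowers the complex and the transition state by a few kcal/mol against the separated molecules (basis-set superposition).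

What does the same saddle point give elsewhere? Side by side, on the geometries optimised at B3LYP-D3(BJ)/def2-SVP, the saddle point's and those of the minima on both sides, the barrier in electronic energy above the separated molecules in the gas phase comes to 0.2 kcal/mol at B3LYP-D3(BJ)/def2-SVP, 4.0 kcal/mol at B3LYP/6-31G(d), 3.8 kcal/mol at ωB97X-D/6-311+G(d,p), 5.4 kcal/mol at ωB97X-D/def2-TZVP and 5.2 kcal/mol at ωB97M-V/def2-TZVP. For one of these levels, in electronic energy in the gas phase, the change from B3LYP-D3(BJ)/def2-SVP to B3LYP/6-31G(d)//B3LYP-D3(BJ)/def2-SVP raises the barrier, counted from the separated molecules, by 3.8 kcal/mol. For another, in electronic energy in the gas phase, the change from B3LYP-D3(BJ)/def2-SVP to ωB97X-D/6-311+G(d,p)//B3LYP-D3(BJ)/def2-SVP raises the barrier, counted from the separated molecules, by 3.5 kcal/mol. With the triple-zeta basis, in electronic energy in the gas phase, the change from B3LYP-D3(BJ)/def2-SVP to ωB97X-D/def2-TZVP//B3LYP-D3(BJ)/def2-SVP raises the barrier, counted from the separated molecules, by 5.2 kcal/mol.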